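Look at the reaction as drawn and read off what sits on the reacting atoms: `[CH:6]#[N+:9][NH-:7].COC[C:8](COC)=[O:1]>>COC[C:8]1(COC)[NH:7][N:9]=[CH:6][O:1]1`.

The step drawn here, read from left to right, is a 1,3-dipolar cycloaddition of a nitrile imine to a carbonyl group.

What do you see in the left-hand molecule, `[CH:6]#[N+:9][NH-:7]`? It is a chain of three atoms, C6, N9 and N7, with one hydrogen on C6, one hydrogen on N7 and no other substituent. C6 is joined to N9 by a triple bond, N9 carries a formal positive charge, and N7 carries a formal negative charge.

And the partner, `COC[C:8](=[O:1])COC`? It is a ketone. C8 is the carbonyl carbon, double-bonded to O1, and its two other bonds go to two identical methoxymethyl groups. Each group puts a methylene carbon directly on C8, with an ether oxygen on that methylene. Neither group holds a reacting atom.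

Which bonds must change? Two bonds form: C6-O1 and N7-C8. The carbon end of the chain joins the carbonyl oxygen, and the nitrogen end joins the carbonyl carbon. C6-N9 drops to a double bond, and O1-C8 drops to a single bond.

Does anything leave? No: no bond breaks, no hydrogen changes its place, and the product holds every atom of both molecules.

What is new in `COC[C:8]1(COC)[NH:7][N:9]=[CH:6][O:1]1`? It has a five-membered ring of C8, N7, N9, C6 and O1. C8 now bears O1, N7 and both methoxymethyl groups, C6 bears O1 and its hydrogen, N7 bears C8 and its hydrogen, and the formal charges on N9 and N7 are gone.

Both barriers count from the separated molecules, at B3LYP-D3(BJ)/def2-SVP in the gas phase, with geometries and harmonic frequencies of that level; in this class two molecules meet at the saddle point.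

The energy that vibrations keep at absolute zero, the zero-point energy, differs between starting point and saddle point: that difference is added.

A correction of +2.2 kcal/mol leads from 2.1 kcal/mol in electronic energy to 4.3 kcal/mol with zero-point energy.

39 reactions counted for the class: a median correction of +1.4 kcal/mol, four in five between +0.8 kcal/mol and +1.9 kcal/mol.

A margin of 0.6 kcal/mol around the electronic barrier plus 1.4 kcal/mol took in at least four in five of these reactions: keep it for a further reaction.

2.1 kcal/mol plus 1.4 kcal/mol makes 3.5 kcal/mol; computed: 4.3 kcal/mol; the gap, 0.8 kcal/mol, lies outside the margin.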